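Notes to self, starting with what sits on the reacting atoms in `COC(=O)[C:9](C)=[N+:7]=[N-:1].Br[C:3]#[CH:5]>>COC(=O)[C@:9]1(C)[N:7]=[N:1][CH:5]=[C:3]1Br`.

The step drawn here, read from left to right, is a 1,3-dipolar cycloaddition of a diazo compound to an alkyne.

Take the diazo partner, `COC(=O)[C:9](C)=[N+:7]=[N-:1]`, along its chain. C9 is the carbon of the diazo unit and it carries two groups: a methyl group and a methyl ester, attached through the ester's carbonyl carbon. C9 bears no hydrogen. It is double bonded to N7, and N7 is double bonded to the terminal N1. The formal charges sit on the two nitrogens: plus on N7, minus on N1. So C9, N7 and N1 are the three reacting atoms of this partner, with both substituents on the carbon end and nothing on the terminal nitrogen.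

The other partner, `[CH:5]#[C:3]Br`, is bromoacetylene, a molecule of just two carbons. C3 carries the bromine, C5 carries the one hydrogen, and a triple bond joins them.

The labels say which end bonds to which. The carbon end of the diazo unit, C9, bonds to the bromine-bearing C3, and the terminal N1 bonds to the hydrogen-bearing C5. Two bonds form in this step: C9-C3 and N1-C5. C9-N7 drops to a single bond, and C3-C5 drops to a double bond. Between N7 and N1 a double bond is drawn on both sides of the arrow.

The product, `COC(=O)[C@:9]1(C)[N:7]=[N:1][CH:5]=[C:3]1Br`, is a neutral ring of five atoms with no formal charges drawn. New in it is C9 as a saturated ring carbon with four different groups, methyl, ester, N7 and C3, drawn as a single stereocentre, and a ring double bond with bromine on C3 and hydrogen on C5.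

Counted from the separated molecules; in this class two molecules meet at the saddle point; all at B3LYP-D3(BJ)/def2-SVP in the gas phase, the geometries and harmonic frequencies too.

Vibrations keep half a quantum each even at absolute zero: the zero-point energy; its change on the way to the saddle point goes into the barrier.

A correction of +0.6 kcal/mol leads from 12.6 kcal/mol in electronic energy to 13.2 kcal/mol with zero-point energy.

In the 227 reactions counted for this class the median correction is +0.8 kcal/mol, four in five from +0.5 kcal/mol to +1.2 kcal/mol.

What to try on a further reaction of the class: add 0.8 kcal/mol, allow a margin of 0.4 kcal/mol; at least four cases in five stayed inside that.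

Here: 12.6 kcal/mol plus 0.8 kcal/mol makes 13.4 kcal/mol, against 13.2 kcal/mol computed: 0.2 kcal/mol apart, inside the margin.

How often such an estimate holds was counted on some computed cases of the class; for further cases it may hold less often.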